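I start with the drawing: `C[C@H:3]1[S:8][CH:5]=[C:1]1Cl>>C/[CH:3]=[C:1](\Cl)[CH:5]=[S:8]`. C3 carries a methyl group and a hydrogen. C1 carries the chlorine. C5 carries one hydrogen. S8 is bonded to C3 and to C5, and C1 is bonded to C3 and to C5 as well. The drawn ring has four atoms. On the right stands an open chain, with the chlorine still on C1 and the methyl group still on C3.

Now the bonds. S8-C3 breaks. It is the one bond that is lost. S8-C5 rises to a double bond. C1-C3 rises to a double bond. C5-C1 drops to a single bond.

As drawn, from left to right, this step is a four-electron ring opening of a 2H-thiete.

I fix the structures next. The saddle point and the minima on both sides were optimised at B3LYP-D3(BJ)/def2-SVP. Every other level I take up is a single point on those same structures. Three questions are open. How high is the barrier? What is the reaction energy? How far does each number differ from one level to the next?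

Unless something else is named, barriers are counted from the reactant at its lowest located minimum and given in electronic energy, in the gas phase, at B3LYP-D3(BJ)/def2-SVP. For this step, the geometry's own level has a barrier that comes to 22.1 kcal/mol above the reactant at its lowest located minimum, in electronic energy at B3LYP-D3(BJ)/def2-SVP in the gas phase. Between the two ends I get a reaction energy that comes to -7.8 kcal/mol between the reactant and the product, each at its lowest located minimum, in electronic energy at B3LYP-D3(BJ)/def2-SVP in the gas phase.

I turn to the single points, one name at a time. The next level is PBE0-D3(BJ)/def2-TZVP. Here the calculation yields a barrier that comes to 26.8 kcal/mol above the reactant at its lowest located minimum, in electronic energy at PBE0-D3(BJ)/def2-TZVP//B3LYP-D3(BJ)/def2-SVP in the gas phase. For the ring and the chain I have a reaction energy that comes to -1.3 kcal/mol between the reactant and the product, each at its lowest located minimum, in electronic energy at PBE0-D3(BJ)/def2-TZVP//B3LYP-D3(BJ)/def2-SVP in the gas phase. What is the shift? From B3LYP-D3(BJ)/def2-SVP to PBE0-D3(BJ)/def2-TZVP//B3LYP-D3(BJ)/def2-SVP the barrier, counted from the reactant at its lowest located minimum, rises by 4.7 kcal/mol; both barriers are in electronic energy in the gas phase.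

I go on to ωB97M-V/def2-TZVP. This single point comes with a barrier that comes to 28.3 kcal/mol above the reactant at its lowest located minimum, in electronic energy at ωB97M-V/def2-TZVP//B3LYP-D3(BJ)/def2-SVP in the gas phase. The two ends stand at a reaction energy that comes to -2.0 kcal/mol between the reactant and the product, each at its lowest located minimum, in electronic energy at ωB97M-V/def2-TZVP//B3LYP-D3(BJ)/def2-SVP in the gas phase. And the shift here? From B3LYP-D3(BJ)/def2-SVP to ωB97M-V/def2-TZVP//B3LYP-D3(BJ)/def2-SVP the barrier, counted from the reactant at its lowest located minimum, rises by 6.2 kcal/mol; both barriers are in electronic energy in the gas phase.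

Two levels remain, with one functional and two basis sets. I take ωB97X-D/def2-SVP now. The saddle point then has a barrier that comes to 27.7 kcal/mol above the reactant at its lowest located minimum, in electronic energy at ωB97X-D/def2-SVP//B3LYP-D3(BJ)/def2-SVP in the gas phase. The two ends have a reaction energy that comes to -3.2 kcal/mol between the reactant and the product, each at its lowest located minimum, in electronic energy at ωB97X-D/def2-SVP//B3LYP-D3(BJ)/def2-SVP in the gas phase. Its shift comes next. From B3LYP-D3(BJ)/def2-SVP to ωB97X-D/def2-SVP//B3LYP-D3(BJ)/def2-SVP the barrier, counted from the reactant at its lowest located minimum, rises by 5.6 kcal/mol; both barriers are in electronic energy in the gas phase.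

The final level is ωB97X-D/def2-TZVP. On the same structures I read a barrier that comes to 28.5 kcal/mol above the reactant at its lowest located minimum, in electronic energy at ωB97X-D/def2-TZVP//B3LYP-D3(BJ)/def2-SVP in the gas phase. The ring and the chain stand at a reaction energy that comes to -1.7 kcal/mol between the reactant and the product, each at its lowest located minimum, in electronic energy at ωB97X-D/def2-TZVP//B3LYP-D3(BJ)/def2-SVP in the gas phase. One shift is left to state. From B3LYP-D3(BJ)/def2-SVP to ωB97X-D/def2-TZVP//B3LYP-D3(BJ)/def2-SVP the barrier, counted from the reactant at its lowest located minimum, rises by 6.4 kcal/mol; both barriers are in electronic energy in the gas phase.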